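In the drawing `c1coc(C[S:8][O:4][CH2:9][C:6]#[CH:7])n1>>c1coc(C[S@:8]([CH:7]=[C:6]=[CH2:9])=[O:4])n1`, the reactant's sulfur S8 bears two groups: O4 and a methylene group, which leads on to the ring carbon between the oxygen and the nitrogen of an oxazole. On its other side O4 is joined to the methylene carbon C9, and C9 stands directly on the alkyne carbon C6. The far alkyne carbon C7 carries one hydrogen and nothing else, and C9 carries two hydrogens. The reacting atoms lie along a chain that runs from S8 through O4, C9 and C6 to C7, and the ends of this chain are the atoms that meet: the new bond C7-S8 forms while C9-O4 breaks. The five atoms S8, O4, C9, C6 and C7 make up the ring of the transition state. In the same step the triple bond C7-C6 becomes a double bond, C6-C9 rises to a double bond, and O4-S8 rises to a double bond. The product carries two cumulated double bonds at C6, with C7 as a new carbon substituent on sulfur, and S8 is drawn as a stereocentre.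

For this reaction's class there is a card (the numbers of one class's reactions, counted together), made from 38 reactions that we computed ourselves; as drawn, each is a [2,3]-sigmatropic rearrangement of a propargylic sulfenate to an allenyl sulfoxide; without exception they start from a prop-2-ynyl sulfenate whose sulfur stands on a CH2 group. A barrier counts from the minimum at the reactant end of the path; all energies are electronic, at ωB97M-V/def2-TZVP//B3LYP-D3(BJ)/def2-SVP in the gas phase. The card's median barrier is 23.1 kcal/mol, and eight of ten of its barriers lie between 22.3 kcal/mol and 24.0 kcal/mol. As an estimate for a member left out, the median of the others has a mean absolute error of 0.5 kcal/mol; for 100% of the members it lies within two kcal/mol. The card's estimate for this reaction, made without it, comes to 23.2 kcal/mol. The calculation on this reaction itself puts the barrier at 22.2 kcal/mol. Among the card's barriers this one lies at the lower edge of the span that holds eight of ten, within 0.1 kcal/mol of that end. The estimate came out 1.0 kcal/mol too high, a miss larger than the card's mean error of 0.5 kcal/mol. At the saddle point, the card has C7-S8 between 2.27 Å and 2.37 Å in eight of ten reactions and estimates 2.32 Å; calculated: 2.31 Å; the card has C9-O4 between 1.83 Å and 1.94 Å in eight of ten reactions and estimates 1.87 Å; calculated: 1.94 Å.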